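The cyclopropyl member is drawn as `C[B:9](C)[O:1][C:8](C1CC1)=[CH2:2].[CH2:3]=[O:7]>>C[B:9](C)[O:7][CH2:3][CH2:2][C:8](C1CC1)=[O:1]`, and the 3-fluorophenyl member as `C[B:9](C)[O:1][C:8](c1cccc(F)c1)=[CH2:2].[CH2:3]=[O:7]>>C[B:9](C)[O:7][CH2:3][CH2:2][C:8](c1cccc(F)c1)=[O:1]`. The pair shown is made of two reactions of a single class: each time, from left to right as drawn, an aldol addition of a boron enolate to an aldehyde over a ring of six in which boron passes from the enolate's oxygen to the aldehyde's.

The single change between the two structures is the group on C8: a cyclopropyl group in the cyclopropyl member, a 3-fluorophenyl group in the 3-fluorophenyl member. On the left-hand side of each reaction stand two molecules. One is the boron enolate, in which O1 links C8 to B9, the boron atom with its two methyl groups, and C8 carries a double bond to the methylene carbon C2. The other is the aldehyde, with a double bond between C3 and O7. On the right-hand side stands one open-chain molecule, in which B9 is bonded to O7, O7 to C3, C3 to C2 and C2 to C8, with C8 now a ketone carbon bearing O1. In both members C2-C3 forms, B9-O7 forms and O1-B9 breaks. C8-O1 rises to a double bond, and C2-C8 and O7-C3 each drops to a single bond. The changed group stands directly on C8 on both sides, an atom whose bonds to O1 and C2 change. In the cyclopropyl member, a carbon of the three-membered ring is the atom bonded to C8. In the 3-fluorophenyl member, a carbon of the six-membered ring is bonded to C8, and the fluorine stands further off, on the ring carbon two ring bonds from that atom.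

For both members the reaction energy is taken between the separate, relaxed molecules of the two sides, right-hand side less left-hand side; only the medium changes; the reaction energies stay electronic and at B3LYP-D3(BJ)/def2-SVP; the four numbers rest on the structures optimised in the gas phase; reaction energies are ranked with their signs, the more negative being the lower, and not ranked at 1.0 kcal/mol or less apart. In the gas phase the cyclopropyl member shows a reaction energy of -38.7 kcal/mol, the 3-fluorophenyl member one of -36.7 kcal/mol, so that the cyclopropyl member lies 2.0 kcal/mol lower. For the reaction energy in a conductor-like polarizable continuum model of acetonitrile the calculation returns -38.0 kcal/mol for the cyclopropyl member and -36.0 kcal/mol for the 3-fluorophenyl member: the cyclopropyl member is lower in reaction energy by 2.0 kcal/mol. The difference, the 3-fluorophenyl member's reaction energy less the cyclopropyl member's, is what a formal exchange would cost or give: the 3-fluorophenyl member's reaction forwards together with the cyclopropyl member's backwards. The step from the gas phase to the conductor-like model of acetonitrile changes the reaction energy of the cyclopropyl member by +0.7 kcal/mol and that of the 3-fluorophenyl member by +0.7 kcal/mol; the difference is +2.0 kcal/mol both times: unchanged to the tenth. The count for this class covers 43 pairs built from 38 reactions: a pair's difference changes by a median of 0.5 kcal/mol, against 0.8 kcal/mol for a reaction energy alone, both as sizes; in eight pairs out of ten the change is 1.0 kcal/mol or less; a lower member is named in the gas phase in 29 pairs; in the conductor-like model of acetonitrile that member stays lower in 27, gives way in none, and the call is too close in 2; this pair was itself counted for the class. Looking ahead to the next pair of this class, take the difference in the conductor-like model of acetonitrile to be its value in the gas phase: within 1.0 kcal/mol of that value eight times out of ten; the lower member stays the lower in 27 of 29 pairs that can be ranked; a difference changes by 0.5 kcal/mol in the median, a reaction energy on its own shifts by 0.8 kcal/mol: more, though not twice as much; what is measured is the change of medium, not the error of the continuum model. The rule holds exactly here: the difference is the same to the tenth at both settings; and the cyclopropyl member keeps the lower reaction energy from the gas phase to the conductor-like model of acetonitrile.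

How often such an estimate holds was counted on some computed cases of the class; for further cases it may hold less often.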